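I start with the groups in the drawing: `CC1(C)[CH:7]=[CH:3][CH:4]=[CH:1]1.C1CC1[C:8](C1CC1)=[S:6]>>CC1(C)[C@H:7]2[CH:3]=[CH:4][C@@H:1]1[S:6][C:8]2(C1CC1)C1CC1`. C8 carries two cyclopropyl rings and a double bond to S6. A carbon with two methyl groups stands next to both C7 and C1. That carbon closes a five-membered ring with C7, C3, C4 and C1. C3 and C4 each carry one hydrogen. The sulfur end and the carbon end of the thiocarbonyl group both have a partner in the drawn product. Two bonds form: C7-C8 and C1-S6. C8-S6 drops to a single bond. C7-C3 drops to a single bond. C4-C1 drops to a single bond. C3-C4 rises to a double bond.

As drawn, from left to right, this step is a hetero-Diels-Alder reaction of a diene with a thiocarbonyl compound.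

I fix the structures now. The saddle point and the minima on both sides were optimised at B3LYP-D3(BJ)/def2-SVP. Every other level is a single point on those geometries. How high is the barrier on these structures? How far does that number differ from level to level? What does each level say of the reaction energy?

What follows is electronic energy at B3LYP-D3(BJ)/def2-SVP in the gas phase, with each barrier counted from the separated molecules, wherever nothing else is named. I begin at home, where the calculation has a barrier that comes to 12.0 kcal/mol above the separated molecules, in electronic energy at B3LYP-D3(BJ)/def2-SVP in the gas phase. I keep the functional and swap the basis set, and this single point brings a barrier that comes to 13.2 kcal/mol above the separated molecules, in electronic energy at B3LYP-D3(BJ)/6-31G(d)//B3LYP-D3(BJ)/def2-SVP in the gas phase. A second functional comes next, with two basis sets. Its pair opens with a barrier that comes to 15.2 kcal/mol above the separated molecules, in electronic energy at M06-2X/6-31G(d)//B3LYP-D3(BJ)/def2-SVP in the gas phase. The other basis set brings a barrier that comes to 16.6 kcal/mol above the separated molecules, in electronic energy at M06-2X/6-311+G(d,p)//B3LYP-D3(BJ)/def2-SVP in the gas phase. A third functional gives a barrier that comes to 14.2 kcal/mol above the separated molecules, in electronic energy at PBE0-D3(BJ)/def2-TZVP//B3LYP-D3(BJ)/def2-SVP in the gas phase. A fourth gives a barrier that comes to 19.4 kcal/mol above the separated molecules, in electronic energy at ωB97X-D/6-311+G(d,p)//B3LYP-D3(BJ)/def2-SVP in the gas phase.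

Now the reaction energies, in the same order. Home comes out with a reaction energy of -15.1 kcal/mol between the separate, relaxed molecules of the two sides, in electronic energy at B3LYP-D3(BJ)/def2-SVP in the gas phase. The swapped basis set gives a reaction energy of -12.8 kcal/mol between the separate, relaxed molecules of the two sides, in electronic energy at B3LYP-D3(BJ)/6-31G(d)//B3LYP-D3(BJ)/def2-SVP in the gas phase. The second functional opens with a reaction energy of -18.0 kcal/mol between the separate, relaxed molecules of the two sides, in electronic energy at M06-2X/6-31G(d)//B3LYP-D3(BJ)/def2-SVP in the gas phase. Its other basis set gives a reaction energy of -15.7 kcal/mol between the separate, relaxed molecules of the two sides, in electronic energy at M06-2X/6-311+G(d,p)//B3LYP-D3(BJ)/def2-SVP in the gas phase. The third functional gives a reaction energy of -18.5 kcal/mol between the separate, relaxed molecules of the two sides, in electronic energy at PBE0-D3(BJ)/def2-TZVP//B3LYP-D3(BJ)/def2-SVP in the gas phase. The fourth gives a reaction energy of -15.5 kcal/mol between the separate, relaxed molecules of the two sides, in electronic energy at ωB97X-D/6-311+G(d,p)//B3LYP-D3(BJ)/def2-SVP in the gas phase.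

I go back to the barrier and count each level against the geometry's own. I take the basis set swap: in electronic energy in the gas phase, the change from B3LYP-D3(BJ)/def2-SVP to B3LYP-D3(BJ)/6-31G(d)//B3LYP-D3(BJ)/def2-SVP raises the barrier, counted from the separated molecules, by 1.2 kcal/mol. I move to the second functional: in electronic energy in the gas phase, the change from B3LYP-D3(BJ)/def2-SVP to M06-2X/6-31G(d)//B3LYP-D3(BJ)/def2-SVP raises the barrier, counted from the separated molecules, by 3.2 kcal/mol. With its other basis set, in electronic energy in the gas phase, the change from B3LYP-D3(BJ)/def2-SVP to M06-2X/6-311+G(d,p)//B3LYP-D3(BJ)/def2-SVP raises the barrier, counted from the separated molecules, by 4.6 kcal/mol. For the third functional, in electronic energy in the gas phase, the change from B3LYP-D3(BJ)/def2-SVP to PBE0-D3(BJ)/def2-TZVP//B3LYP-D3(BJ)/def2-SVP raises the barrier, counted from the separated molecules, by 2.2 kcal/mol. That leaves the fourth: in electronic energy in the gas phase, the change from B3LYP-D3(BJ)/def2-SVP to ωB97X-D/6-311+G(d,p)//B3LYP-D3(BJ)/def2-SVP raises the barrier, counted from the separated molecules, by 7.4 kcal/mol.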